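Which groups sit on or next to the reacting atoms of `C[N-:9][N+:8]#[C:1]c1ccc(F)cc1.N#C/[CH:4]=[CH:2]/C#N>>C[N:9]1[N:8]=[C:1](c2ccc(F)cc2)[C@@H:4](C#N)[C@@H:2]1C#N`?

As drawn, from left to right, this step is a 1,3-dipolar cycloaddition of a nitrile imine to an alkene.

On the nitrile imine, a methyl group sits on N9 and a para-fluorophenyl group on C1. Its three-atom chain runs from N9 through N8 to C1: N9 carries the formal negative charge, N8 carries the formal positive charge, and a triple bond joins N8 to C1. On the alkene, a double bond joins C4 and C2. Each of these two carbons carries one hydrogen and one cyano group, and the two cyano groups stand trans across the double bond.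

What is new on the product side? C1-C4 forms, linking the carbon with the aryl group to one alkene carbon. N9-C2 forms, linking the nitrogen with the methyl group to the other alkene carbon. These two new bonds close a five-membered ring of N9, N8, C1, C4 and C2.

What is gone? No pair of bonded atoms comes apart. C4-C2 drops to a single bond. The link between C1 and N8, drawn triple on the left, is drawn double in the product. Neither nitrogen carries a formal charge on the product side.

What do the former alkene carbons and N9 carry in the product? C4 and C2 are stereocentres as drawn, each with a hydrogen, a cyano group and two ring neighbours. N9 has three single bonds, to the methyl carbon, N8 and C2.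

All energies are electronic energies in the gas phase; by reaction energy is meant the difference between the separate, relaxed molecules of the two sides; one set of geometries, optimised at B3LYP-D3(BJ)/def2-SVP, serves both levels.

The reaction energy of this step is -50.9 kcal/mol at B3LYP/def2-SVP, -60.4 kcal/mol at B3LYP-D3(BJ)/def2-SVP: a shift of -9.5 kcal/mol.

Over 323 counted steps of this class, shifts run from -9.2 kcal/mol to -5.6 kcal/mol in eight cases of ten, with a median of -7.1 kcal/mol; among those counted, this step lies under that span.

For a further step in this class, its reaction energy at B3LYP/def2-SVP less 7.1 kcal/mol stands for the one at B3LYP-D3(BJ)/def2-SVP; the margin is 2.1 kcal/mol, as far as that span reaches from the median; that margin is on the change of level alone.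

On this step: -50.9 kcal/mol less 7.1 kcal/mol gives -58.0 kcal/mol; the calculation at B3LYP-D3(BJ)/def2-SVP has -60.4 kcal/mol, a gap of 2.4 kcal/mol, outside the margin.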